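`N#C[C:6]#[N+:9][O-:4].CC(C)N(C)[C:5]#[N:1]`

Let me sort out what stays fixed. Both reactions start from the same molecule, `N#C[C:6]#[N+:9][O-:4]`. Both bring it a cyano group, C5 triple-bonded to N1, on a nitrogen that also carries a methyl group. Both close the same kind of ring. I write the two reactions out: `N#C[C:6]#[N+:9][O-:4].CC(C)N(C)[C:5]#[N:1]>>CC(C)N(C)[c:5]1[o:4][n:9][c:6](C#N)[n:1]1` and `N#C[C:6]#[N+:9][O-:4].CN(c1ccc(C(F)(F)F)cc1)[C:5]#[N:1]>>CN(c1ccc(C(F)(F)F)cc1)[c:5]1[o:4][n:9][c:6](C#N)[n:1]1`. Two bonds form in each, C6-N1 and O4-C5. Reading the products, I count five atoms in the new ring: C5, O4, N9, C6 and N1.

Now the one change. The isopropyl group on the amine nitrogen gives way to a 4-(trifluoromethyl)phenyl group. That nitrogen is bonded to C5. The change therefore sits next to an atom that gains a bond, and it stays outside the new ring.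

Three questions, then. What happens to the barrier? What happens to each new bond at the transition state? Where does each reaction end?

I need energies now, and I fix how to read them: unless the sentence names something else, read every energy as electronic energy at ωB97M-V/def2-TZVP on geometries from B3LYP-D3(BJ)/def2-SVP in the gas phase and every barrier as measured from the separated molecules. I commit to the barrier straight away. In the calculation, going from the isopropyl member to the 4-(trifluoromethyl)phenyl member raises the barrier in electronic energy above the separated molecules at ωB97M-V/def2-TZVP//B3LYP-D3(BJ)/def2-SVP in the gas phase by 2.7 kcal/mol, from 11.5 kcal/mol to 14.2 kcal/mol.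

On to the transition states, one bond at a time. For how far a bond has changed, I use one yardstick: bond orders are Wiberg bond orders in the IAO basis, at B3LYP-D3(BJ)/def2-SVP. I start with O4-C5, the bond that ends on C5, right beside the changed group. O4-C5 at the transition state of the 4-(trifluoromethyl)phenyl member, 2.47 Å, is shorter than that bond at the transition state of the isopropyl member, 2.67 Å. Then C6-N1, the bond that joins N1 to the carbon of the other molecule. C6-N1 at the transition state of the 4-(trifluoromethyl)phenyl member, 1.97 Å, is longer than that bond at the transition state of the isopropyl member, 1.93 Å.

Which of the two has come further in the isopropyl member? At the transition state of the isopropyl member, O4-C5 is less advanced than C6-N1. How do the shares of change compare across the pair? The two members are about the same in the share of its change in bond order that C6-N1 has made and the share of its change in bond order that O4-C5 has made, all at the transition state. And where on the path do these saddle points stand? The transition state is early in both members.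

Now the far end of the path. The reaction energy in electronic energy between the separate, relaxed molecules of the two sides at ωB97M-V/def2-TZVP//B3LYP-D3(BJ)/def2-SVP in the gas phase for the isopropyl member, -68.7 kcal/mol, is lower than that for the 4-(trifluoromethyl)phenyl member, -64.7 kcal/mol. I go back to the barriers for one comparison. Computed with the geometry's own method, the barrier in electronic energy above the separated molecules at B3LYP-D3(BJ)/def2-SVP in the gas phase for the isopropyl member, 8.8 kcal/mol, is lower than that for the 4-(trifluoromethyl)phenyl member, 11.5 kcal/mol.

I have the structures, the barriers and the distances in front of me. Does the O4-C5 distance go along with the barrier here?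

In this pair the lower barrier in electronic energy above the separated molecules at ωB97M-V/def2-TZVP//B3LYP-D3(BJ)/def2-SVP in the gas phase goes with the longer O4-C5 distance at the transition state.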